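Start at the reactant end, with two separate molecules and every bond as drawn. The step as drawn is `C1CC1[N+:8](=[CH2:4])[O-:9].COB(OC)[C:3]#[CH:7]>>COB(OC)[C:3]1=[CH:7][O:9][N:8](C2CC2)[CH2:4]1`. As drawn, from left to right, this step is a 1,3-dipolar cycloaddition of a nitrone to an alkyne.

Take the drawing atom by atom and trust nothing that it does not show. In the nitrone, N8 carries a cyclopropyl group, a double bond to the methylene carbon C4 and a single bond to O9; N8 bears the formal positive charge and O9 the formal negative charge. In the alkyne, C3 carries a boron atom with two methoxy groups and is triply bonded to C7, and C7 carries one hydrogen. On the right-hand side stands a ring of five atoms: C3, C7, O9, N8 and C4. Two bonds form, C4-C3 and O9-C7. C4-N8 drops to a single bond. C3-C7 is drawn triple on the left and double on the right. N8 and O9 carry no formal charge on the right. The boron atom with its methoxy groups stays on C3 and the cyclopropyl group stays on N8.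

The drawing holds no distance and no energy, and a sceptic takes neither on faith. Both have to come from the calculation. What follows is electronic energy at B3LYP-D3(BJ)/def2-SVP in the gas phase, with each barrier counted from the complex of the two partners, wherever nothing else is named. By bond order is meant the Wiberg bond order in the IAO basis.

How far apart do C4 and C3 stand part way along the path, and O9 and C7? 23% of the way along the stretch of the path in which the bonds change, the electronic energy at B3LYP-D3(BJ)/def2-SVP in the gas phase lies 9.8 kcal/mol above the complex of the two partners; C4-C3 measures 2.47 Å (bond order 0.14), O9-C7 measures 2.16 Å (0.21).

Where on the path do C3, C4, C7 and O9 reach the transition state? The transition state lies at 43% of the stretch of the path in which the bonds change. And how far have C4-C3 and O9-C7 changed there? At the transition state the two forming bonds stand, on average, at 35% of their change in bond order; under 40% counts as early and over 60% as late, so it is early; the per cent of the stretch measures something else, the place on the way.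

What does it cost to bring C4 to C3 and O9 to C7 that far? The calculation gives a barrier of 13.5 kcal/mol in electronic energy above the complex of the two partners at B3LYP-D3(BJ)/def2-SVP in the gas phase. Beside it stands a barrier of 15.7 kcal/mol in electronic energy above the complex of the two partners at ωB97M-V/def2-TZVP//B3LYP-D3(BJ)/def2-SVP in the gas phase. The path runs in one stage.

What do C4-C3 and O9-C7 measure beyond the transition state? 75% of the way along the stretch of the path in which the bonds change, the electronic energy at B3LYP-D3(BJ)/def2-SVP in the gas phase lies 6.5 kcal/mol below the complex of the two partners; C4-C3 measures 1.83 Å (bond order 0.77), O9-C7 measures 1.58 Å (0.86). The path goes on beyond the point at 75% of that stretch: the energy there is still 31.9 kcal/mol above the minimum at the product end of the path. In the calculation, the step comes to a reaction energy of -38.4 kcal/mol in electronic energy between the minima at the two ends of the path at B3LYP-D3(BJ)/def2-SVP in the gas phase.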